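In `[CH:9]#[N+:3][S-:7].[CH:8]#[CH:1]>>[cH:9]1[n:3][s:7][cH:1][cH:8]1`, the bonds to be made are C9-C8 and S7-C1. As drawn, from left to right, this step is a 1,3-dipolar cycloaddition of a nitrile sulfide to an alkyne. The nitrile sulfide `[CH:9]#[N+:3][S-:7]` is a chain of three heavy atoms: C9 carries one hydrogen and is joined by a triple bond to N3, which bears the formal positive charge, and N3 is joined by a single bond to S7, which bears the formal negative charge. The alkyne `[CH:8]#[CH:1]` is ethyne, with one hydrogen on each of C8 and C1 and a triple bond between them. The product `[cH:8]1[cH:9][n:3][s:7][cH:1]1` is isothiazole, a five-membered ring with the atom sequence C9, N3, S7, C1, C8 and no formal charge on any atom. In its Kekulé form, C9-N3 and C8-C1 are double bonds, each drawn triple in the reactants. The level is B3LYP-D3(BJ)/def2-SVP throughout, and the kind of energy is electronic; every barrier is taken from the separated molecules; every structure stays as optimised in the gas phase; a solvent model changes the energy alone. This step's barrier is 5.6 kcal/mol in the gas phase and 6.9 kcal/mol in a conductor-like polarizable continuum model of toluene; the shift with the change of medium is +1.3 kcal/mol. Across the 413 steps counted in this class, the shifts centre on a median of +1.3 kcal/mol, with eight of ten inside +1.0 kcal/mol to +2.0 kcal/mol; this step, itself counted, lies within that span. If a further step of this class is in question, the barrier in the gas phase plus 1.3 kcal/mol serves as the estimate of the one in the conductor-like model of toluene; the margin on that is 0.7 kcal/mol, the farthest that the span runs from its median; such a margin leaves the continuum model's own error aside; with 0.7 kcal/mol of margin on 1.3 kcal/mol, eight cases of ten share the sign of the shift, while its size runs from +1.0 kcal/mol to +2.0 kcal/mol. For the step at hand, 5.6 kcal/mol plus 1.3 kcal/mol gives 6.9 kcal/mol, the very value computed in the conductor-like model of toluene, to the tenth; with nothing added the gap would be 1.3 kcal/mol.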